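`COC(=O)[C:8]1=[CH:9][C@@H:1]2C[C@](C)(Cl)[C@H:4]1[O:6][C:7]2=O`

C4 carries one hydrogen and the oxygen O6. Its neighbours are C8, which bears the methyl ester group, and a ring carbon with a methyl group and a chlorine. C1 also carries one hydrogen, and it is joined to the carbonyl carbon C7, to a methylene group and to C9. O6 and C7 form a bridge between C4 and C1, and a double bond joins C8 to C9, the ring atom next to C1.

The step as drawn is `COC(=O)[C:8]1=[CH:9][C@@H:1]2C[C@](C)(Cl)[C@H:4]1[O:6][C:7]2=O>>COC(=O)[C:8]1=[CH:4][C@@](C)(Cl)C[CH:1]=[CH:9]1.O=[C:7]=[O:6]`.

As drawn, from left to right, this step is a retro-Diels-Alder loss of carbon dioxide from the bicyclic adduct of a 2-pyrone and an alkene.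

Reading the two sides against each other, C1-C7 breaks, C4-O6 breaks, and the bridge leaves as carbon dioxide. O6-C7 rises to a double bond. In the ring, C1-C9 rises to a double bond, C8-C4 rises to a double bond, and C9-C8 drops to a single bond. The ring of six carbons remains, now with two double bonds, and the methyl group and the chlorine stay together on their carbon.

How high is the saddle point between these two ends? The level is ωB97M-V/def2-TZVP//B3LYP-D3(BJ)/def2-SVP in the gas phase and the energies are given in electronic energy, unless something else is named; a barrier is counted from the reactant at its lowest located minimum. For this step the calculation finds a 39.4 kcal/mol barrier in electronic energy above the reactant at its lowest located minimum at ωB97M-V/def2-TZVP//B3LYP-D3(BJ)/def2-SVP in the gas phase.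

From where is that climb counted? One molecule enters the step, so the question here concerns two minima of that one reactant. Does the number change when the count starts from the minimum that the path itself reaches? That count brings a 39.2 kcal/mol barrier in electronic energy above the minimum at the reactant end of the path at ωB97M-V/def2-TZVP//B3LYP-D3(BJ)/def2-SVP in the gas phase.

What happens when the geometries stay as they are and the method applied to them changes? The barrier in electronic energy above the reactant at its lowest located minimum in the gas phase, always with the saddle point and the minima on both sides as optimised at B3LYP-D3(BJ)/def2-SVP, comes to 32.4 kcal/mol at B3LYP-D3(BJ)/def2-SVP, 41.6 kcal/mol at M06-2X/6-31G(d), 39.7 kcal/mol at ωB97X-D/def2-SVP and 39.4 kcal/mol at ωB97M-V/def2-TZVP.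

How large is each shift, taken from the level that produced the geometries? Set against B3LYP-D3(BJ)/def2-SVP, M06-2X/6-31G(d)//B3LYP-D3(BJ)/def2-SVP raises the barrier, counted from the reactant at its lowest located minimum, by 9.2 kcal/mol, both in electronic energy in the gas phase. The second comparison runs the same way: set against B3LYP-D3(BJ)/def2-SVP, ωB97X-D/def2-SVP//B3LYP-D3(BJ)/def2-SVP raises the barrier, counted from the reactant at its lowest located minimum, by 7.3 kcal/mol, both in electronic energy in the gas phase.

Where does the step lead?

The step has a reaction energy of -6.7 kcal/mol in electronic energy between the minima at the two ends of the path at ωB97M-V/def2-TZVP//B3LYP-D3(BJ)/def2-SVP in the gas phase.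

The step shows a reaction energy of -9.7 kcal/mol in electronic energy between the minima at the two ends of the path at B3LYP-D3(BJ)/def2-SVP in the gas phase.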